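The methoxymethyl member: `COC[C@@H:8](C)[CH2:1][O:3][CH:6]=[O:9]>>COC[C:8](C)=[CH2:1].[O:3]=[CH:6][OH:9]`. The isopropyl member: `CC(C)[C@@H:8](C)[CH2:1][O:3][CH:6]=[O:9]>>CC(C)[C:8](C)=[CH2:1].[O:3]=[CH:6][OH:9]`. The pair shown is made of two reactions of a single class: from left to right as drawn, an ester pyrolysis (syn elimination of an acid from a carboxylic or carbonic ester) each time.

The methoxymethyl member carries a methoxymethyl group on C8 where the isopropyl member carries an isopropyl group, and that is the one change between the two structures. On the left-hand side of each stands one molecule, a formate ester: C8 bears H8 and is bonded to C1, and C1 is joined through O3 to C6, which has a double bond to O9. On the right-hand side stand two molecules, an alkene and formic acid, the acid being the same in both members. H8-O9 forms, H8-C8 breaks and C1-O3 breaks. C8-C1 rises to a double bond, O3-C6 rises to a double bond, and C6-O9 drops to a single bond. The changed group sits on C8, an atom whose bonds change, on the left-hand side; on the right-hand side it sits on C8 as a substituent of the double bond C8-C1.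

The reaction energies compared are electronic ones, for the gas phase; one definition serves both members: right-hand side less left-hand side, taken between the separate, relaxed molecules of the two sides; the structures of reactants and products were optimised once, at B3LYP-D3(BJ)/def2-SVP, and both levels use them; which member has the lower, that is the more negative, reaction energy is said only for differences above 1.0 kcal/mol. Taken at B3LYP-D3(BJ)/def2-SVP, the reaction energy is 19.9 kcal/mol in the methoxymethyl member's case and 18.1 kcal/mol in the isopropyl member's, so that the isopropyl member lies 1.8 kcal/mol lower. For the reaction energy at B3LYP-D3(BJ)/def2-TZVP the calculation returns 13.2 kcal/mol for the methoxymethyl member and 12.4 kcal/mol for the isopropyl member; with a difference of 0.8 kcal/mol no lower member is named. The difference, the isopropyl member's reaction energy less the methoxymethyl member's, is what a formal exchange would cost or give: the isopropyl member's reaction forwards together with the methoxymethyl member's backwards. Putting B3LYP-D3(BJ)/def2-TZVP in place of B3LYP-D3(BJ)/def2-SVP shifts the methoxymethyl member's reaction energy by -6.7 kcal/mol and the isopropyl member's by -5.7 kcal/mol; the difference was -1.8 kcal/mol and becomes -0.8 kcal/mol: a change of 1.0 kcal/mol. From 168 reactions of this class 156 pairs were formed and counted: one reaction energy shifts by 5.1 kcal/mol and a pair's difference by 0.4 kcal/mol (median sizes); in eight pairs out of ten the difference changes by 0.8 kcal/mol at most; ranking is possible at B3LYP-D3(BJ)/def2-SVP for 87 pairs: at B3LYP-D3(BJ)/def2-TZVP the ranking comes out the same in 76, opposite in none, too close to call in 11; this pair was itself counted. For one more pair from the class, estimate the difference at B3LYP-D3(BJ)/def2-TZVP by the one at B3LYP-D3(BJ)/def2-SVP; eight times out of ten the two lie within 0.8 kcal/mol; the ranking is kept in 76 of 87 ranked pairs; the 0.4 kcal/mol of a difference compares with 5.1 kcal/mol for a reaction energy on its own: at least double; whether either level is right in itself, these counts do not say. For this pair the rule is off by 1.0 kcal/mol, a miss outside the 0.8 kcal/mol that covers eight pairs in ten; the ranking that can be given at B3LYP-D3(BJ)/def2-SVP, with the isopropyl member lower, is too close to call at B3LYP-D3(BJ)/def2-TZVP.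

How often such an estimate holds was counted on some computed cases of the class; for further cases it may hold less often.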